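`COC(=O)C1(C(=O)OC)CC[C:6](=[O+:9][O-:2])[CH2:5]C1`

Look at the drawing with me, and start with the ring. It has six members, and one of its carbons carries two ester groups. Opposite that carbon stands C6, and only ring methylene groups lie between the two. C6 is double-bonded to O9, which bears a positive formal charge, and O9 is joined to the end oxygen O2, which bears a negative one. Right next to C6 sits C5, a ring methylene, and H5 is one of its two hydrogens.

Here is the step: `COC(=O)C1(C(=O)OC)CC[C:6](=[O+:9][O-:2])[CH2:5]C1>>COC(=O)C1(C(=O)OC)CC[C:6]([O:9][OH:2])=[CH:5]C1`

The step drawn here, read from left to right, is a 1,4-shift of a hydrogen from the syn alkyl group of a carbonyl oxide to its end oxygen.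

What has to change? H5-O2 forms and H5-C5 breaks. In the drawn product, C5-C6 gains double-bond character and C6-O9 drops to a single bond. That leaves you with some open questions. Where does H5 stand at the saddle point? How far has each bond come there? How high is the climb, and where does the step end?

Take H5 to begin with. The optimised saddle point has H5-O2 at 1.39 Å and H5-C5 at 1.33 Å at the transition state. For scale, set beside these H5-C5 measuring 1.11 Å at the reactant end of the path and H5-O2 measuring 0.97 Å at the product end of the path.

Now, how far has each bond come? The bond orders are of Wiberg's kind, in the IAO basis and the charges are IAO charges, at B3LYP-D3(BJ)/def2-SVP. The transition state has H5-O2 with a bond order of 0.36 at the transition state and H5-C5 with a bond order of 0.51. On the scale of each bond's own change, H5-O2 stands at 40% of its change in bond order, and H5-C5 stands at 44% of its change in bond order. At the transition state, H5-C5 and H5-O2 are about equally far along.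

And the two heavy-atom bonds, C5-C6 and C6-O9? Here you find C5-C6 with a bond order of 1.31 at the transition state and C6-O9 with a bond order of 1.32.

Where does this structure lie between reactant and product? The saddle point is central, and the path runs in one stage.

Now for the energies. The level is ωB97M-V/def2-TZVP//B3LYP-D3(BJ)/def2-SVP in the gas phase, the energies are given in free energy (harmonic, 1 M) and a barrier is counted from the minimum at the reactant end of the path, unless something else is named. How high is the climb? The calculation gives a barrier that comes to 12.4 kcal/mol above the minimum at the reactant end of the path, in free energy (harmonic, 1 M) at ωB97M-V/def2-TZVP//B3LYP-D3(BJ)/def2-SVP in the gas phase. And where do you end up? The path closes with a -21.2 kcal/mol reaction energy between the minima at the two ends of the path, in free energy (harmonic, 1 M) at ωB97M-V/def2-TZVP//B3LYP-D3(BJ)/def2-SVP in the gas phase.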